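One bond has to be made in `CO[C:8](=[CH2:3])[N-:4][N+:5]#[C:1]c1ccc(F)cc1>>CO[C:8]1=[N:4][N:5]=[C:1](c2ccc(F)cc2)[CH2:3]1`: C1-C3. No bond breaks. In the reactant, C3 is the methylene end of a double bond to C8, and C8 also carries the methoxy group. C1 carries the fluorophenyl group and stands in a triple bond to N5. N4 links C8 to N5, with a formal negative charge on N4 and a formal positive charge on N5. As the structures are drawn, C8-C3 drops to a single bond and N4-C8 rises to a double bond. C1-N5 is triple in the reactant and double in the product. The product is neutral, and its ring has five members. As drawn, from left to right, this step is a 1,5-electrocyclisation of an N-vinyl nitrile imine.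

How high is the barrier of this step, and which number does that phrase mean? Where does it stand when the bare electronic energy gives way to other kinds of energy? How far does it move from one level of theory to the next on the same geometries, and what does a surrounding solvent do to it?

Unless something else is named, an energy here is an electronic energy at ωB97M-V/def2-TZVP on geometries from B3LYP-D3(BJ)/def2-SVP in the gas phase and a barrier is counted from the reactant at its lowest located minimum. For the ring closure, the calculation finds an 11.5 kcal/mol barrier above the reactant at its lowest located minimum, in electronic energy at ωB97M-V/def2-TZVP//B3LYP-D3(BJ)/def2-SVP in the gas phase. Zero-point energy comes in next, with an 11.0 kcal/mol barrier above the reactant at its lowest located minimum, in electronic energy with zero-point energy at ωB97M-V/def2-TZVP//B3LYP-D3(BJ)/def2-SVP in the gas phase; going from electronic energy to electronic energy with zero-point energy at B3LYP-D3(BJ)/def2-SVP in the gas phase moves the barrier, counted from the reactant at its lowest located minimum, by 0.5 kcal/mol: the two values count as about the same. Enthalpy is the next kind, with a 10.3 kcal/mol barrier above the reactant at its lowest located minimum, in enthalpy at ωB97M-V/def2-TZVP//B3LYP-D3(BJ)/def2-SVP in the gas phase, and going from electronic energy to enthalpy at B3LYP-D3(BJ)/def2-SVP in the gas phase lowers the barrier, counted from the reactant at its lowest located minimum, by 1.2 kcal/mol. Harmonic free energy comes after it, with a 12.5 kcal/mol barrier above the reactant at its lowest located minimum, in free energy (harmonic, 1 atm) at ωB97M-V/def2-TZVP//B3LYP-D3(BJ)/def2-SVP in the gas phase, and going from electronic energy to free energy (harmonic, 1 atm) at B3LYP-D3(BJ)/def2-SVP in the gas phase moves the barrier, counted from the reactant at its lowest located minimum, by 1.0 kcal/mol: the two values count as about the same. The treatment of low modes after Grimme gives each vibration an entropy between that of a harmonic oscillator and that of a free rotor, closer to the rotor the softer the vibration, while zero-point energy and enthalpy stay harmonic. That treatment yields an 11.9 kcal/mol barrier above the reactant at its lowest located minimum, in free energy (low modes after Grimme, 1 atm) at ωB97M-V/def2-TZVP//B3LYP-D3(BJ)/def2-SVP in the gas phase, and going from electronic energy to free energy (low modes after Grimme, 1 atm) at B3LYP-D3(BJ)/def2-SVP in the gas phase moves the barrier, counted from the reactant at its lowest located minimum, by 0.4 kcal/mol: the two values count as about the same. A change of standard state then brings a 12.5 kcal/mol barrier above the reactant at its lowest located minimum, in free energy (harmonic, 1 M) at ωB97M-V/def2-TZVP//B3LYP-D3(BJ)/def2-SVP in the gas phase and an 11.9 kcal/mol barrier above the reactant at its lowest located minimum, in free energy (low modes after Grimme, 1 M) at ωB97M-V/def2-TZVP//B3LYP-D3(BJ)/def2-SVP in the gas phase.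

The geometries can stay fixed while the level of theory varies. Level after level on the same structures (the saddle point and the minima on both sides, from B3LYP-D3(BJ)/def2-SVP), the barrier in electronic energy above the reactant at its lowest located minimum in the gas phase reads 14.6 kcal/mol at B3LYP-D3(BJ)/def2-SVP, 12.0 kcal/mol at B3LYP-D3(BJ)/6-31G(d), 13.8 kcal/mol at PBE0-D3(BJ)/def2-TZVP and 11.5 kcal/mol at ωB97M-V/def2-TZVP. Taken one at a time, going from B3LYP-D3(BJ)/def2-SVP to B3LYP-D3(BJ)/6-31G(d)//B3LYP-D3(BJ)/def2-SVP, in electronic energy in the gas phase, lowers the barrier, counted from the reactant at its lowest located minimum, by 2.6 kcal/mol. In the second comparison, going from B3LYP-D3(BJ)/def2-SVP to PBE0-D3(BJ)/def2-TZVP//B3LYP-D3(BJ)/def2-SVP, in electronic energy in the gas phase, moves the barrier, counted from the reactant at its lowest located minimum, by 0.8 kcal/mol: the two values count as about the same.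

Four solvent calculations remain. One pair concerns one solvent: the barrier, counted from the reactant at its lowest located minimum, moves by 0.5 kcal/mol on the way from the gas phase into a conductor-like polarizable continuum model of acetonitrile, at B3LYP-D3(BJ)/def2-SVP, in electronic energy: the two values count as about the same, and the barrier, counted from the reactant at its lowest located minimum, moves by 0.8 kcal/mol on the way from the gas phase into the SMD (solvation model based on density) continuum model of acetonitrile, at B3LYP-D3(BJ)/def2-SVP, in electronic energy: the two values count as about the same. The other pair concerns a second solvent: the barrier, counted from the reactant at its lowest located minimum, moves by 0.2 kcal/mol on the way from the gas phase into a conductor-like polarizable continuum model of toluene, at B3LYP-D3(BJ)/def2-SVP, in electronic energy: the two values count as about the same, and the barrier, counted from the reactant at its lowest located minimum, moves by 0.5 kcal/mol on the way from the gas phase into the SMD (solvation model based on density) continuum model of toluene, at B3LYP-D3(BJ)/def2-SVP, in electronic energy: the two values count as about the same.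

The step leads to the five-membered ring. The calculation has a reaction energy that comes to -46.4 kcal/mol between the minima at the two ends of the path, in electronic energy at B3LYP-D3(BJ)/def2-SVP in the gas phase. The step shows a reaction energy that comes to -57.5 kcal/mol between the minima at the two ends of the path, in electronic energy at ωB97M-V/def2-TZVP//B3LYP-D3(BJ)/def2-SVP in the gas phase.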